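`[Au+:6]<-1(<-[P:5](C(C)C)(C(C)C)C(C)C)<-[CH:2]#[C:3]1C[NH:1][C:8](=[O:4])[C@]1([OH:7])C=C([C@@H](O)[C@@H](C1)O)[C@@H](Cc1ccccc1)O`

The organic partner is a terminal alkyne, held side-on on gold Au6 through C2 and C3. `[Au+:6]<-1(<-[P:5](C(C)C)(C(C)C)C(C)C)<-[CH:2]#[C:3]1C[NH:1][C:8](=[O:4])[C@]1([OH:7])C=C([C@@H](O)[C@@H](C1)O)[C@@H](Cc1ccccc1)O>>[Au:6](/[CH:2]=[C:3]1/[O:4][C:8](=[NH+:1]C1)[C@@]1(C=C([C@@H](Cc2ccccc2)O)[C@@H](O)[C@@H](C1)O)[OH:7])<-[P:5](C(C)C)(C(C)C)C(C)C`. At the start Au6 carries triisopropylphosphine. From C3 a methylene leads to the nitrogen, which carries H1 and the carbonyl carbon C8. C8 holds O4 and a cyclohexene carbon bearing the hydroxyl O7, and that ring also carries further hydroxyl groups and a side chain with a phenyl ring. The step is the closure of a five-membered ring by an amide oxygen on a gold-bound alkyne. In the drawing C3-O4 forms while Au6-C3 breaks. Both energies and geometries were taken from a neural network potential named OrbMol v2. The system is a singly charged cation, computed without a counterion.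

The forecaster was given the drawing, the kind of step, the method and a note on the starting form, but no number. The forecaster took the phosphine on Au6 as a strong donor that pushed the alkyne toward a slipped hold, with the metal nearer C2 and the positive charge gathering on C3. It therefore read C3 as the electrophile and chose a ring closure that left the new double bond outside the ring. It judged O4 a good nucleophile, already within reach on a short tether and needing no costly amide rotation. Bending the alkyne and losing some amide resonance counted as the main costs, which pointed to a low barrier, perhaps raised a little by a hydrogen bond from the nearby hydroxyl in the reactant. It pictured the product as a vinyl gold with a strong sigma bond from Au6 to C2 and the charge shared by oxygen and nitrogen, clearly downhill, though ring strain and the proton left on nitrogen limited the gain. An easy, exothermic step suggested a fairly early saddle point, with the new bond to C3 still long and the metal already sliding onto C2.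

OrbMol v2 aims to copy ωB97M-V/def2-TZVPD, and a small network trained at that level on like steps corrected its electronic energies. Zero-point energy is left out of the electronic energies. The measure is gas-phase electronic energy, from the first minimum. The computation finds a saddle point 14.8 kcal/mol above the start. A single initial conformer underlies the barrier. On the barrier the forecaster offered 11.0 kcal/mol, which is 3.8 kcal/mol too low. The second minimum sits 1.8 kcal/mol below the first, and the profile gives 16.6 kcal/mol for the reverse step. On the end minus the start the forecaster offered -14.0 kcal/mol, which is 12.2 kcal/mol too low.

The bonds that change come first. At the transition state C3-O4 is 2.21 Å, in the product form 1.47 Å. The guess for C3-O4 at the saddle, 2.05 Å, came out 0.16 Å too short. Au6-C3 reads 2.63 Å in the transition state, against 2.34 Å in the reactant form and 3.01 Å in the product form. On Au6-C3 at the transition state the forecaster gave 2.75 Å, which is 0.12 Å too long.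

How does the metal hold the rest of the organic partner? In the reactant form Au6-C2 is 2.27 Å, at the transition state 2.14 Å, in the product form 2.06 Å. The angle Au6-C2-C3 is 78° in the reactant form, 99° in the transition structure and 125° in the product form. How do the neighbouring bonds respond? C2-C3 is 1.22 Å in the reactant form, 1.24 Å at the saddle point and 1.31 Å in the product form. In the reactant form O4-C8 is 1.22 Å, at the transition state 1.23 Å, in the product form 1.29 Å. What happens around the edges of the complex? The angle P5-Au6-C2 is 174° in the transition structure and 178° in the product form. H1···O7 is 2.1 Å in the reactant form, 2.1 Å at the transition state and 2.2 Å in the product form. Only this one step of the cycle was computed.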